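On the first partner, `[CH:7]#[N+:3][NH-:5]`, the reacting atoms carry only hydrogens: C7 bears one hydrogen and is triple-bonded to the positively charged N3, and the terminal N5 bears one hydrogen and the formal negative charge. On the second partner, `C[C:9]#[C:6]c1ccc(C#N)cc1`, the triple bond joins C9, which bears a methyl group, to C6, which bears a benzene ring with a cyano group at the para position. The step as drawn is `[CH:7]#[N+:3][NH-:5].C[C:9]#[C:6]c1ccc(C#N)cc1>>C[c:9]1[nH:5][n:3][cH:7][c:6]1-c1ccc(C#N)cc1`. As drawn, from left to right, this step is a 1,3-dipolar cycloaddition of a nitrile imine to an alkyne. The new bonds are C7-C6 and N5-C9, and the reacting atoms form a ring of five atoms at the transition state. In the product, C9 carries the methyl group, N5 its hydrogen and C6 the cyano-bearing ring.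

From these structures alone, the forecaster reasoned that so small a dipole should add easily. It reasoned that the cyano-bearing ring would polarize the triple bond and that this would lower the acceptor orbital of the alkyne. The methyl group was expected to add slight resistance. An internal alkyne should also be less accessible than a terminal one, so the barrier would exceed that of the simplest alkyne partner and still be easy to pass. The forecaster argued that pi bonds of a high-energy dipole and an alkyne would give way to two new sigma bonds in an aromatic ring. That exchange should make the step strongly downhill.

How high is the saddle point? What follows is electronic energy at ωB97M-V/def2-TZVP on geometries from B3LYP-D3(BJ)/def2-SVP in the gas phase, with each barrier counted from the complex of the two partners, wherever nothing else is named. The calculation gives a barrier of 14.5 kcal/mol at ωB97M-V/def2-TZVP//B3LYP-D3(BJ)/def2-SVP in the gas phase, in electronic energy, above the complex of the two partners. The blind forecast of 10.0 kcal/mol for the barrier in electronic energy above the complex of the two partners at ωB97M-V/def2-TZVP//B3LYP-D3(BJ)/def2-SVP in the gas phase proved 4.5 kcal/mol too low.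

How far does this number move with the method applied to the same structures? Level after level on the same structures (the saddle point and the minima on both sides, from B3LYP-D3(BJ)/def2-SVP), the barrier in electronic energy above the complex of the two partners in the gas phase reads 13.7 kcal/mol at B3LYP-D3(BJ)/def2-SVP, 12.2 kcal/mol at B3LYP-D3(BJ)/6-31G(d), 13.8 kcal/mol at M06-2X/6-31G(d), 15.8 kcal/mol at M06-2X/def2-TZVP and 14.5 kcal/mol at ωB97M-V/def2-TZVP. Taking the geometry's own level as the reference, in electronic energy in the gas phase, the change from B3LYP-D3(BJ)/def2-SVP to B3LYP-D3(BJ)/6-31G(d)//B3LYP-D3(BJ)/def2-SVP lowers the barrier, counted from the complex of the two partners, by 1.5 kcal/mol. Next, in electronic energy in the gas phase, the change from B3LYP-D3(BJ)/def2-SVP to M06-2X/6-31G(d)//B3LYP-D3(BJ)/def2-SVP moves the barrier, counted from the complex of the two partners, by 0.1 kcal/mol: the two values count as about the same. Finally, in electronic energy in the gas phase, the change from B3LYP-D3(BJ)/def2-SVP to M06-2X/def2-TZVP//B3LYP-D3(BJ)/def2-SVP raises the barrier, counted from the complex of the two partners, by 2.1 kcal/mol.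

What remains is where the step leads. The path closes with a reaction energy of -101.2 kcal/mol at B3LYP-D3(BJ)/def2-SVP in the gas phase, in electronic energy, between the minima at the two ends of the path. The step shows a reaction energy of -105.3 kcal/mol at ωB97M-V/def2-TZVP//B3LYP-D3(BJ)/def2-SVP in the gas phase, in electronic energy, between the minima at the two ends of the path. The blind forecast of -78.0 kcal/mol for the reaction energy in electronic energy between the minima at the two ends of the path at ωB97M-V/def2-TZVP//B3LYP-D3(BJ)/def2-SVP in the gas phase proved 27.3 kcal/mol too high.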